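`C[C:1]1(C)[CH:4]=[CH:5][CH:8]=[CH:7][S:3]1>>C[C:1](C)=[CH:4]/[CH:5]=[CH:8]\[CH:7]=[S:3]`

`C[C:1]1(C)[S:3][CH:7]=[CH:8][CH:5]=[C:4]1c1ccncc1>>C[C:1](C)=[C:4](c1ccncc1)/[CH:5]=[CH:8]\[CH:7]=[S:3]`

The two reactions shown share their class: either one, taken from left to right as drawn, is a six-electron ring opening of a 2H-thiopyran, in which the bond from sulfur to the saturated ring carbon breaks, to an open-chain thiocarbonyl compound with a cis middle double bond.

The single change between the two structures stands on C4: the hydrogen member carries a hydrogen atom there, the 4-pyridyl member a pyridine ring joined to C4 through the carbon opposite the ring nitrogen. The left-hand side of each reaction is a six-membered ring of S3, C1, C4, C5, C8 and C7, with two methyl groups on C1; the right-hand side is an open chain running from C1, the carbon with those methyl groups, to S3, the thiocarbonyl sulfur. The bond S3-C1 breaks, so the ring is gone. S3-C7 rises to a double bond, and so do C1-C4 and C5-C8. C4-C5 and C8-C7 each drop to a single bond. The group that differs sits on an atom whose bonds change, on both sides of the reaction: on the left-hand side C4 is the ring carbon bonded to C1 and double-bonded to C5; on the right-hand side C4 is the chain carbon double-bonded to C1 and singly bonded to C5.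

The reaction energies compared are electronic ones, for the gas phase; which member has the lower, that is the more negative, reaction energy is said only for differences above 1.0 kcal/mol; right-hand side less left-hand side, taken between the reactant and the product, each at its lowest located minimum: that is either member's reaction energy; the structures of reactants and products were optimised once, at B3LYP-D3(BJ)/def2-SVP, and both levels use them.

The reaction energies at B3LYP-D3(BJ)/def2-SVP are 10.9 kcal/mol (the hydrogen member) and 16.0 kcal/mol (the 4-pyridyl member); the difference comes to 5.1 kcal/mol, and the lower value belongs to the hydrogen member.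

At B3LYP-D3(BJ)/def2-TZVP the hydrogen member shows a reaction energy of 10.0 kcal/mol, the 4-pyridyl member one of 14.8 kcal/mol; the difference comes to 4.8 kcal/mol, and the lower value belongs to the hydrogen member.

Run the 4-pyridyl member's reaction forwards and the hydrogen member's backwards, on paper: the energy of that exchange is the 4-pyridyl member's reaction energy less the hydrogen member's.

The hydrogen member's reaction energy shifts by -0.9 kcal/mol between B3LYP-D3(BJ)/def2-SVP and B3LYP-D3(BJ)/def2-TZVP; the 4-pyridyl member's shifts by -1.2 kcal/mol; with its sign, the difference is +5.1 kcal/mol before and +4.8 kcal/mol after the change, 0.3 kcal/mol apart.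

For this class the count runs over 263 pairs, which draw on 242 reactions: a reaction energy shifts by 0.6 kcal/mol in the median, a difference by 0.4 kcal/mol (sizes only); eight in ten differences change by 0.7 kcal/mol at most; for the 222 pairs that can be ranked at B3LYP-D3(BJ)/def2-SVP, the ranking at B3LYP-D3(BJ)/def2-TZVP is the same in 216, reversed in none and too close to call in 6; that count includes this pair.

If a further pair from the class is to be judged, take the difference at B3LYP-D3(BJ)/def2-TZVP to be its value at B3LYP-D3(BJ)/def2-SVP: within 0.7 kcal/mol of that value eight times out of ten; the lower member stays the lower in 216 of 222 pairs that can be ranked; the 0.4 kcal/mol of a difference compares with 0.6 kcal/mol for a reaction energy on its own: larger, though not double; what is measured is the change of level, not the error of either level.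

The rule, applied to this pair, misses by 0.3 kcal/mol, within the 0.7 kcal/mol allowed; the ranking is the same both times: the hydrogen member lies lower at B3LYP-D3(BJ)/def2-SVP and at B3LYP-D3(BJ)/def2-TZVP.

How often such an estimate holds was counted on some computed cases of the class; for further cases it may hold less often.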